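As drawn, the reactant `O=[c:1]1[nH:3][n:7][cH:6][nH:5]1` is a ring of five atoms. C1 carries the exocyclic oxygen and sits between two nitrogens, N3 and N5, each of which bears a hydrogen. N3 is joined to N7, a ring nitrogen that carries no hydrogen. N7 is joined to C6, which carries one hydrogen, and N5 closes the ring. The whole step is `O=[c:1]1[nH:3][n:7][cH:6][nH:5]1>>[N+:7](#[CH:6])[NH-:3].O=[C:1]=[NH:5]`. Two ring bonds are cut: C1-N3 breaks and N5-C6 breaks. No atom migrates. The ring falls into a fragment of three heavy atoms, `[N+:7](#[CH:6])[NH-:3]`, drawn with formal charges on N7 and N3, and a second fragment, `O=[C:1]=[NH:5]`, which keeps the oxygen on C1.

The forecaster reasoned that the step is a ring closure of a three-atom and a two-atom piece taken in reverse. It reasoned that the ring is held by delocalisation and by conjugation of both ring nitrogens with the carbonyl group, while one of the products should be a costly dipole. The fragmentation was therefore expected to cost much energy, the transition state was expected to be late, and the barrier was expected to be high. On the two breaking bonds, the forecaster argued that the terminal nitrogen of the dipole would attack the carbonyl carbon first in the ring-forming direction. It concluded that N5-C6 should give way before C1-N3 in the fragmentation. The forecaster expected a single stage with one transition state all the same.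

Two conventions are needed for following the path: the level is B3LYP-D3(BJ)/def2-SVP in the gas phase and the energies are given in electronic energy, unless something else is named; a barrier is counted from the minimum at the reactant end of the path. Further, by bond order is meant the Wiberg bond order in the IAO basis.

Where along the path does the top of the climb lie, and how do the two breaking bonds stand there? The calculation gives the following position: the transition state lies at 73% of the stretch of the path in which the bonds change. For the ring at that place the calculation finds that at 73% of the stretch of the path in which the bonds change the electronic energy at B3LYP-D3(BJ)/def2-SVP in the gas phase is 87.1 kcal/mol above the minimum at the reactant end of the path, with C1-N3 at 2.24 Å (bond order 0.22), N5-C6 at 2.17 Å (0.26). As for the comparison of the two bonds, at the transition state, C1-N3 and N5-C6 are about equally far along. On the position of the saddle point, the blind forecast that the transition state would be late holds: judged by how far the bond changes have come, the transition state is late.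

How high is the climb? The calculation gives a barrier of 87.1 kcal/mol in electronic energy above the minimum at the reactant end of the path at B3LYP-D3(BJ)/def2-SVP in the gas phase. On the same geometries a second functional gives a barrier of 91.8 kcal/mol in electronic energy above the minimum at the reactant end of the path at ωB97M-V/def2-TZVP//B3LYP-D3(BJ)/def2-SVP in the gas phase. On the height, the blind forecast of 68.0 kcal/mol for the barrier in electronic energy above the minimum at the reactant end of the path at B3LYP-D3(BJ)/def2-SVP in the gas phase came out 19.1 kcal/mol too low.

The sequence of the two cuts can be followed through the midpoint of each bond's change. According to the calculation, C1-N3 reaches half of its change at 41% of the stretch of the path in which the bonds change, and N5-C6 reaches half of its change at 50% of that stretch. On the sequence, the blind forecast that N5-C6 would change before C1-N3 along the path is one that the numbers lean against: they put C1-N3 ahead, though not by enough on every measure for a firm call.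

What remains to look at is the product end of the stretch, where the two fragments stand apart and the contacts between them can be inspected. There the calculation finds that at 99% of the stretch of the path in which the bonds change the electronic energy at B3LYP-D3(BJ)/def2-SVP in the gas phase is 81.3 kcal/mol above the minimum at the reactant end of the path, with C1-N3 at 2.51 Å (bond order 0.07), N5-C6 at 2.46 Å (0.06). On the form of the path as a whole, the blind forecast that the path would run in one stage holds: the path has a single stage.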